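The bonds at stake in `CC/[N:1]=[CH:8]/[C:3](C)=O>>[H]/[C-:8]=[N+:1](\CC)[C:3](C)=O` are C3-N1, to be made, and C3-C8, to be broken; what is this step, and how does its barrier compare between two kinds of calculation? The class of this step gathers steps that start from one molecule, drawn from two public data sets and recomputed alike, in each of which, as here, a carbon-nitrogen bond forms and a carbon-carbon bond breaks. In the steps of one class the same bonds change and the same ones share an atom; the members have at most 10 non-hydrogen atoms. The reactant is an open-chain imine with seven non-hydrogen atoms and no formal charge. N1 carries an ethyl group and is joined by a double bond to C8. C8 carries one hydrogen and an acetyl group, whose carbonyl carbon is C3; besides its oxygen, C3 bears a methyl group. The bond C3-C8 joins the carbonyl carbon to the imine carbon, and N1 stands one bond from C8 and two bonds from C3. Reactant and product are isomers. The acetyl group shifts from C8 to the neighbouring N1: C3-C8 is lost and C3-N1 is the new bond. In the product, N1 bears the ethyl group, the acetyl group, the double bond to C8 and a formal positive charge. C8 bears one hydrogen and a formal negative charge, and N1 is its one non-hydrogen neighbour. Barriers from the minimum at the reactant end of the path, in electronic energy, in the gas phase, on geometries optimised at B3LYP-D3(BJ)/def2-SVP. -0.1 kcal/mol: by so much this step's barrier moves from B3LYP/def2-SVP, 57.5 kcal/mol, to B3LYP-D3(BJ)/def2-SVP, 57.4 kcal/mol. The 297 steps of its class computed alike show -0.3 kcal/mol in the median for that change, eight of ten between -1.0 kcal/mol and +0.4 kcal/mol: this step lies inside that span. The class's median move is small, -0.3 kcal/mol, so it is the allowance that counts; for a next step of this class computed alike, add the class's median to its barrier at B3LYP/def2-SVP and allow 0.7 kcal/mol either way for the barrier at B3LYP-D3(BJ)/def2-SVP: in the class itself that held for eight of ten or more of the steps. With nothing added this step's barriers at B3LYP/def2-SVP and at B3LYP-D3(BJ)/def2-SVP lie 0.1 kcal/mol apart; the sum with the median, 57.2 kcal/mol, is 0.2 kcal/mol off, within the allowance; for this one step adding the median widens the miss. This step is itself among the 297 steps counted.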